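Look first at what is drawn: `Cl/[C:1](=[CH:2]/[C:8](c1ccccc1)=[CH2:7])[CH3:9]>>Cl[C:1](/[CH:2]=[C:8](/c1ccccc1)[CH3:7])=[CH2:9]`. On the left, C9 is a methyl carbon on C1, and C1 also carries the chlorine. C2 links C1 to C8, which carries the phenyl group and the methylene end C7. The step drawn here, read from left to right, is a [1,5]-sigmatropic hydrogen shift.

What has to change? The H9-C9 bond breaks and the H9-C7 bond forms. C9-C1 rises to a double bond, C2-C8 rises to a double bond, C1-C2 drops to a single bond and C8-C7 drops to a single bond.

Before any number, what might one expect? The forecaster reasoned that the barrier depended on the hydrogen bridging C9 and C7 while both double bonds were partly broken. The phenyl group on C8 and the chlorine on C1 should lend a little delocalisation to the transition state. The forecaster expected a barrier somewhat below that of an unadorned diene. For the reaction energy, the forecaster reasoned that the phenyl-bearing alkene would gain substitution and keep its conjugation. The chlorine should end on a less substituted alkene at a small cost. The forecaster expected the balance to be mildly favourable.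

Which energy, and counted from where? The level is ωB97M-V/def2-TZVP//B3LYP-D3(BJ)/def2-SVP in the gas phase, the energies are given in electronic energy and a barrier is counted from the reactant at its lowest located minimum, unless something else is named. How high, then, is the saddle point? The calculation gives a barrier that comes to 37.5 kcal/mol in electronic energy above the reactant at its lowest located minimum at ωB97M-V/def2-TZVP//B3LYP-D3(BJ)/def2-SVP in the gas phase. On the height of this climb, the blind forecast of 35.0 kcal/mol for the barrier in electronic energy above the reactant at its lowest located minimum at ωB97M-V/def2-TZVP//B3LYP-D3(BJ)/def2-SVP in the gas phase lies 2.5 kcal/mol under the calculated value.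

Does a bare electronic energy tell the whole story? Zero-point energy is the vibrational energy that a molecule retains even in its lowest vibrational state. Including it, the climb comes out as a barrier that comes to 34.8 kcal/mol in electronic energy with zero-point energy above the reactant at its lowest located minimum at ωB97M-V/def2-TZVP//B3LYP-D3(BJ)/def2-SVP in the gas phase. Enthalpy is the next kind to ask about, and here stands a barrier that comes to 34.1 kcal/mol in enthalpy above the reactant at its lowest located minimum at ωB97M-V/def2-TZVP//B3LYP-D3(BJ)/def2-SVP in the gas phase. The harmonic treatment of free energy leads to a barrier that comes to 35.7 kcal/mol in free energy (harmonic, 1 atm) above the reactant at its lowest located minimum at ωB97M-V/def2-TZVP//B3LYP-D3(BJ)/def2-SVP in the gas phase. With the low modes treated after Grimme, the step has a barrier that comes to 35.5 kcal/mol in free energy (low modes after Grimme, 1 atm) above the reactant at its lowest located minimum at ωB97M-V/def2-TZVP//B3LYP-D3(BJ)/def2-SVP in the gas phase. Does the standard state matter? With the other standard state, the two treatments give a barrier that comes to 35.7 kcal/mol in free energy (harmonic, 1 M) above the reactant at its lowest located minimum at ωB97M-V/def2-TZVP//B3LYP-D3(BJ)/def2-SVP in the gas phase and a barrier that comes to 35.5 kcal/mol in free energy (low modes after Grimme, 1 M) above the reactant at its lowest located minimum at ωB97M-V/def2-TZVP//B3LYP-D3(BJ)/def2-SVP in the gas phase.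

One question remains: where does the count begin? Every figure so far starts from the reactant at its lowest located minimum. The path has a minimum of its own at the reactant end. Counted from there, the calculation finds a barrier that comes to 37.8 kcal/mol in electronic energy above the minimum at the reactant end of the path at ωB97M-V/def2-TZVP//B3LYP-D3(BJ)/def2-SVP in the gas phase.

Where does the step lead? The path shows a 1.0 kcal/mol reaction energy in electronic energy between the minima at the two ends of the path at B3LYP-D3(BJ)/def2-SVP in the gas phase. The calculation also has a 1.4 kcal/mol reaction energy in electronic energy between the minima at the two ends of the path at ωB97M-V/def2-TZVP//B3LYP-D3(BJ)/def2-SVP in the gas phase. The step closes on a 1.2 kcal/mol reaction energy in electronic energy between the reactant and the product, each at its lowest located minimum at ωB97M-V/def2-TZVP//B3LYP-D3(BJ)/def2-SVP in the gas phase. The blind forecast of -2.0 kcal/mol for the reaction energy in electronic energy between the reactant and the product, each at its lowest located minimum at ωB97M-V/def2-TZVP//B3LYP-D3(BJ)/def2-SVP in the gas phase lies 3.2 kcal/mol under the calculated value.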